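Look at the reactant `[H]/N=C(\C)CC(N)C#C` with me, and keep the labelled version `[H]/[N:1]=[C:7](\C)C[CH:3]([C:9]#C)[NH2:8]` beside it. You see an imine at one end: N1 is double bonded to C7, and C7 also carries a methyl group. One methylene group further on stands C3, which carries a hydrogen, the amino nitrogen N8 and the ethynyl group through C9. H8 is one of the hydrogens on N8.

Now the product, `[H]/[N:8]=[CH:3]/C[C:7](C)([C:9]#C)[NH2:1]`. What must happen? C7-C9 forms and C3-C9 breaks, so the ethynyl group moves from one carbon to the other. N1-H8 forms and N8-H8 breaks, so the hydrogen moves from one nitrogen to the other. C3-N8 rises to a double bond, and C7-N1 drops to a single bond. The imine and the amine have changed places. At the transition state the reacting atoms form a ring of six atoms: N1, C7, C9, C3, N8 and H8.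

What would you expect from the structures alone? The forecaster judged that the two ends should lie close in energy, so the transition state should sit in the middle of the path. The forecaster reasoned that the hydrogen would pass easily between two nitrogens close to each other, so that N1-H8 should change before C3-C9. It reasoned that the hydrogen arriving on N1 would prime C7 to receive C9. The forecaster thought that the exchange of the carbon-carbon bonds would be the costly part, and that the alkyne carbon could give some help by carrying negative charge. The forecaster pictured a single pass over one transition state, with no intermediate expected on the way.

Two conventions, and then we walk. On energies: unless something else is named, an energy here is an electronic energy at B3LYP-D3(BJ)/def2-SVP in the gas phase, and a barrier is counted from the minimum at the reactant end of the path. On bonds: the bond orders are of Wiberg's kind, in the IAO basis.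

Where do the four changing bonds stand at the reactant end of the stretch? In the calculation, at 2% of the stretch of the path in which the bonds change the electronic energy at B3LYP-D3(BJ)/def2-SVP in the gas phase is 14.6 kcal/mol above the minimum at the reactant end of the path, with C7-C9 at 2.63 Å (bond order 0.02), N1-H8 at 1.83 Å (0.09), C3-C9 at 1.66 Å (0.92), N8-H8 at 1.03 Å (0.83). Keep an eye on the ethynyl carbon C9 and on H8 as you go on.

Where does the top lie? The transition state lies at 41% of the stretch of the path in which the bonds change. As to its position, the blind forecast that the transition state would be central holds: judged by how far the bond changes have come, the transition state is central.

How high is it? The path passes over a 56.9 kcal/mol barrier in electronic energy above the minimum at the reactant end of the path at B3LYP-D3(BJ)/def2-SVP in the gas phase. A single-point energy on the same geometries yields a 61.3 kcal/mol barrier in electronic energy above the minimum at the reactant end of the path at ωB97M-V/def2-TZVP//B3LYP-D3(BJ)/def2-SVP in the gas phase. The blind forecast of 37.0 kcal/mol for the barrier in electronic energy above the minimum at the reactant end of the path at B3LYP-D3(BJ)/def2-SVP in the gas phase lies 19.9 kcal/mol under the calculated value.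

Do the bonds change all at once? For the two bonds to H8, along the path N8-H8 and N1-H8 change together. For the two bonds to C9, along the path C7-C9 lags behind C3-C9. You can pin this down on the stretch: C3-C9 is half changed at 35% of the stretch of the path in which the bonds change, while C7-C9 is half changed at 67% of that stretch. Concerning the hydrogen and the bond that breaks at C3, the blind forecast that N1-H8 would change before C3-C9 along the path stays open: the calculation does not settle it.

And the number of stages? The forecast that the path would run in one stage holds: the path has a single stage.

Last, look at the product end, where C9 sits on its new carbon and H8 on its new nitrogen: at 97% of the stretch of the path in which the bonds change the electronic energy at B3LYP-D3(BJ)/def2-SVP in the gas phase is 20.1 kcal/mol above the minimum at the reactant end of the path, with C7-C9 at 1.71 Å (bond order 0.88), N1-H8 at 1.02 Å (0.85), C3-C9 at 2.56 Å (0.03), N8-H8 at 1.93 Å (0.07).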